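Start with the two molecules as drawn. In `C[C:7](C)=[N+:4]=[N-:2]` the carbon C7 carries two methyl groups and is joined through N4 to the end nitrogen N2; N4 is drawn with a positive formal charge and N2 with a negative one. In `C/[CH:1]=[CH:3]/[N+](=O)[O-]` the double bond C1-C3 has a methyl group on C1 and a nitro group on C3, the two on opposite sides of the double bond.

The product is `C[C:7]1(C)[N:4]=[N:2][C@@H:3]([N+](=O)[O-])[C@@H:1]1C`. To get there, C7-C1 forms and N2-C3 forms. The dimethyl carbon ends up next to the carbon with the methyl group, and the end nitrogen is attached to the carbon with the nitro group. Along the way C7-N4 drops to a single bond and C1-C3 drops to a single bond. At the saddle point the reacting atoms form a ring of five atoms.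

The saddle point and the minima on both sides were optimised at B3LYP-D3(BJ)/def2-SVP in the gas phase. Every other level here is a single point on those same structures. How high is the barrier for this ring closure, and how does the number differ between levels? A word on conventions comes before any energy: unless something else is named, an energy here is an electronic energy at B3LYP-D3(BJ)/def2-SVP in the gas phase, and a barrier is counted from the separated molecules.

The shifts come first, beginning with the two levels that share one name and differ in basis set. Going from B3LYP-D3(BJ)/def2-SVP to M06-2X/6-311+G(d,p)//B3LYP-D3(BJ)/def2-SVP, in electronic energy in the gas phase, moves the barrier, counted from the separated molecules, by 1.0 kcal/mol, which counts as about the same. Going from B3LYP-D3(BJ)/def2-SVP to M06-2X/def2-TZVP//B3LYP-D3(BJ)/def2-SVP, in electronic energy in the gas phase, raises the barrier, counted from the separated molecules, by 4.1 kcal/mol.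

Next is the second pair of levels, again in two basis sets. Going from B3LYP-D3(BJ)/def2-SVP to PBE0-D3(BJ)/def2-SVP//B3LYP-D3(BJ)/def2-SVP, in electronic energy in the gas phase, moves the barrier, counted from the separated molecules, by 0.5 kcal/mol, which counts as about the same. Going from B3LYP-D3(BJ)/def2-SVP to PBE0-D3(BJ)/def2-TZVP//B3LYP-D3(BJ)/def2-SVP, in electronic energy in the gas phase, raises the barrier, counted from the separated molecules, by 1.5 kcal/mol.

One level remains. Going from B3LYP-D3(BJ)/def2-SVP to ωB97X-D/def2-TZVP//B3LYP-D3(BJ)/def2-SVP, in electronic energy in the gas phase, raises the barrier, counted from the separated molecules, by 5.6 kcal/mol.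

Now the barriers themselves: what does a chemist who opens a paper on this cycloaddition find quoted at each of these levels? For this one saddle point, the barrier in electronic energy above the separated molecules in the gas phase, always with the saddle point and the minima on both sides as optimised at B3LYP-D3(BJ)/def2-SVP, comes to 2.6 kcal/mol at B3LYP-D3(BJ)/def2-SVP, 3.6 kcal/mol at M06-2X/6-311+G(d,p), 6.8 kcal/mol at M06-2X/def2-TZVP, 2.1 kcal/mol at PBE0-D3(BJ)/def2-SVP, 4.1 kcal/mol at PBE0-D3(BJ)/def2-TZVP and 8.2 kcal/mol at ωB97X-D/def2-TZVP.

What about the energy of the whole step, from the two separate molecules to the ring product? The geometry's own level yields a reaction energy of -31.2 kcal/mol in electronic energy between the separate, relaxed molecules of the two sides at B3LYP-D3(BJ)/def2-SVP in the gas phase. The single points with the first pair of levels return a reaction energy of -38.1 kcal/mol in electronic energy between the separate, relaxed molecules of the two sides at M06-2X/6-311+G(d,p)//B3LYP-D3(BJ)/def2-SVP in the gas phase and a reaction energy of -34.2 kcal/mol in electronic energy between the separate, relaxed molecules of the two sides at M06-2X/def2-TZVP//B3LYP-D3(BJ)/def2-SVP in the gas phase. The second pair comes out with a reaction energy of -38.8 kcal/mol in electronic energy between the separate, relaxed molecules of the two sides at PBE0-D3(BJ)/def2-SVP//B3LYP-D3(BJ)/def2-SVP in the gas phase and a reaction energy of -36.2 kcal/mol in electronic energy between the separate, relaxed molecules of the two sides at PBE0-D3(BJ)/def2-TZVP//B3LYP-D3(BJ)/def2-SVP in the gas phase. The remaining single point has a reaction energy of -34.8 kcal/mol in electronic energy between the separate, relaxed molecules of the two sides at ωB97X-D/def2-TZVP//B3LYP-D3(BJ)/def2-SVP in the gas phase.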